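Question: for the ring opening `C1=NC[C@@H:9]([OH:3])[CH2:2]O1>>C(=N/C[CH:9]=[O:3])/O[CH3:2]`, what would one forecast from the structures alone, what does the calculation give, and how far apart are the two?

The forecaster thought at once of a four-centre fragmentation. What the drawn structures show is this. The reactant `[OH:3][C@@H:9]1CN=CO[CH2:2]1` is a six-membered ring in which C9 carries the hydroxyl group and is joined to the ring methylene C2, which in turn is bound to the ring oxygen. In the product `[CH3:2]O/C=N\C[CH:9]=[O:3]` the ring is open. The bond C9-C2 breaks, the bond O3-H3 breaks, and the bond C2-H3 forms. The bond O3-C9 rises to a double bond, so C9 ends as an aldehyde carbon and C2 ends as the methyl carbon of a methoxy group. The reacting atoms O3, H3, C2 and C9 make a ring of four atoms at the saddle point.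

From this the forecaster reasoned toward the barrier. It reasoned that the hydrogen would have to pass between two atoms that are both bound to C9. The angle at the hydrogen was expected to be acute and the orbital overlap was expected to be poor. The forecaster concluded that a process of this kind should carry a large intrinsic cost. Some relief was expected from the growing carbonyl group at C9. Further relief was expected from the ring oxygen next to C2, whose lone pair could soften the charge separation. The opening of the six-membered ring was expected to give no strong push. The forecaster judged that the barrier should lie above usual pericyclic values and that it should lie below a plain hydrogen shift in a saturated hydrocarbon.

On the geometry, the forecaster pictured a carbon-carbon bond that would be stretched a good deal at the saddle point. The new bond from carbon to hydrogen was expected to be still long, with the hydrogen expected roughly midway between oxygen and carbon. The forecaster reasoned that cleavage and hydrogen transfer would advance side by side, so the transition state should be central.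

Now the calculation, geometry to begin with. The starting ring has C9-C2 at 1.53 Å at the reactant end of the path and O3-H3 at 0.97 Å. The calculation gives 1.42 Å for C2-H3 and 1.33 Å for O3-H3 and 2.02 Å for C9-C2 at the transition state. The new bond to hydrogen ends as C2-H3 at 1.10 Å at the product end of the path.

How far has each bond come at the saddle point? Here bond orders are Wiberg bond orders in the IAO basis and charges are IAO charges, at B3LYP-D3(BJ)/def2-SVP. By the calculation, O3-H3 has made 72% of its change in bond order at the transition state, and C9-C2 has made 60% of its change in bond order. For the forming bond, C2-H3 has made 28% of its change in bond order. In the comparison of the hydrogen's two bonds, at the transition state, C2-H3 is less advanced than O3-H3. As the average, the three forming and breaking bonds have made 54% of their change in bond order on average at the transition state. The calculation also gives a synchronicity of 0.76 at the transition state, and the path has a single stage.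

Where does the charge go? The calculation puts -0.06 e on C2 at the reactant end of the path and 0.08 e on C9. At the saddle point it gives -0.23 e on C2 at the transition state and 0.22 e on C9. The migrating hydrogen carries 0.38 e on H3, and the oxygen carries -0.61 e on O3.

How high is the saddle point? For what comes next, energies are given in electronic energy at ωB97M-V/def2-TZVP//B3LYP-D3(BJ)/def2-SVP in the gas phase, unless something else is named, and a barrier is counted from the minimum at the reactant end of the path. The calculation gives a barrier of 94.8 kcal/mol in electronic energy above the minimum at the reactant end of the path at ωB97M-V/def2-TZVP//B3LYP-D3(BJ)/def2-SVP in the gas phase. For the step from ring to open chain it gives a reaction energy of 18.3 kcal/mol in electronic energy between the minima at the two ends of the path at ωB97M-V/def2-TZVP//B3LYP-D3(BJ)/def2-SVP in the gas phase.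

The verdicts, item by item. On the carbon-carbon distance: the blind forecast of 2.05 Å for C9-C2 at the transition state came out 0.03 Å too long, which counts as a hit. On the distance from carbon to hydrogen: the forecast of 1.35 Å for C2-H3 came out 0.07 Å too short, which counts as a hit. On the place of the saddle point along the path: the blind forecast that the transition state would be central holds: this is a central transition state. On the height: the blind forecast of 65.0 kcal/mol for the barrier in electronic energy above the minimum at the reactant end of the path at ωB97M-V/def2-TZVP//B3LYP-D3(BJ)/def2-SVP in the gas phase came out 29.8 kcal/mol too low.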